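How close does the carbonyl oxygen of this ylide stand to the nitrile carbon when the ring starts to close, and what does the closure cost? The step as drawn is `CC(C)(C)[C:3](=[O:5])[CH-:4][N+:7]#[C:9]c1cccc(Cl)c1>>CC(C)(C)[c:3]1[o:5][c:9](-c2cccc(Cl)c2)[n:7][cH:4]1`.

The step drawn here, read from left to right, is a ring closure of a C-acyl nitrile ylide to an oxazole.

Start with what the drawing settles. One bond forms, C9-O5, and none is marked as breaking. The product is a five-membered ring. The reactant is open-chain: a tert-butyl group stands on the carbonyl carbon C3, C4 carries one hydrogen and is formally anionic, N7 is formally cationic, and C9, joined to N7 by a triple bond, carries a phenyl ring with a chlorine on it. In the product as drawn, C3-O5 drops to a single bond and C4-C3 rises to a double bond. C9-N7 is a triple bond on the left of the arrow and a bond of the ring on the right.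

The drawing leaves the rest open, and the measures have to be fixed: the bond orders are of Wiberg's kind, in the IAO basis and the charges are IAO charges, at B3LYP-D3(BJ)/def2-SVP. How far apart are O5 and C9 at the transition state? Has the new bond got anywhere by that point? Do the neighbouring bonds shift in the same step? Does charge pass between the two atoms that have to bond? A drawing supplies no number for any of these.

The optimised saddle point has a C9-O5 distance of 2.51 Å at the transition state, and the closed ring has a C9-O5 distance of 1.36 Å at the product end of the path. A distance is one measure of a bond, and a bond order is another. C9-O5 has made 9% of its change in bond order at the transition state, with C9-O5 with a bond order of 0.16. And the neighbouring bonds? The same structure shows C3-O5 with a bond order of 1.63, C4-C3 with a bond order of 1.21 and C9-N7 with a bond order of 2.20. Where does that place the saddle point on the path? The transition state is early.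

Now the charge, atom by atom. The calculation places -0.49 e on O5 at the reactant end of the path and -0.49 e on O5 at the transition state. At the other end of the new bond it places 0.16 e on C9 at the reactant end of the path and 0.20 e on C9 at the transition state.

What remains is the cost. Here the level is M06-2X/def2-TZVP//B3LYP-D3(BJ)/def2-SVP in the gas phase, energies are told in electronic energy and a barrier is measured from the minimum at the reactant end of the path, save where something else is named. For the climb to the saddle point, the calculation finds a barrier that comes to 2.4 kcal/mol in electronic energy above the minimum at the reactant end of the path at M06-2X/def2-TZVP//B3LYP-D3(BJ)/def2-SVP in the gas phase. And where does the step end? Computed for the whole step is a reaction energy that comes to -48.4 kcal/mol in electronic energy between the minima at the two ends of the path at M06-2X/def2-TZVP//B3LYP-D3(BJ)/def2-SVP in the gas phase.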